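`C/[N:8]=[CH:1]/[CH:2]=[C:7](/c1cccc(F)c1)[O:5][C:9](C)=O>>C[N:8](/[CH:1]=[CH:2]\[C:7](c1cccc(F)c1)=[O:5])[C:9](C)=O`

`C/[N:8]=[CH:1]/[CH:2]=[C:7](/C(F)F)[O:5][C:9](C)=O>>C[N:8](/[CH:1]=[CH:2]\[C:7](C(F)F)=[O:5])[C:9](C)=O`

As drawn, from left to right, either reaction is a 1,5-shift of an acyl group from oxygen to nitrogen.

The single change between the two structures is the group on C7: the 3-fluorophenyl member carries a benzene ring there, with its fluorine meta to C7, and the difluoromethyl member carries a carbon bearing two fluorines and one hydrogen. The rest of the two starting molecules is identical. Reading along the chain from the left, there is a methyl group on N8, the imine double bond N8-C1, the single bond C1-C2, the carbon-carbon double bond C2-C7, and then O5 on C7. O5 holds an acetyl group through its carbonyl carbon, C9. Each starting molecule is therefore an imine and an enol acetate in one chain.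

The same thing happens in both reactions. The acetyl group passes from oxygen to nitrogen: the new bond N8-C9 forms and O5-C9 breaks. In the same step, C1-C2 rises to a double bond, C7-O5 rises to a double bond, N8-C1 drops to a single bond and C2-C7 drops to a single bond.

The changed group stands on C7. This carbon is next to O5, the atom that loses C9, and three bonds away from N8.

Each product is a ketone with O5 as its carbonyl oxygen. The double bond C1-C2 links that ketone to N8, which now bears the methyl and acetyl groups as an amide nitrogen.

Two barriers that lie 1.0 kcal/mol or less apart count as too close to call; both kinds of energy are computed on one set of geometries, optimised at B3LYP-D3(BJ)/def2-SVP, with the harmonic frequencies from there; the numbers compared are barriers at B3LYP-D3(BJ)/def2-SVP in the gas phase; for either member a barrier is the height above the reactant at its lowest located minimum; the free energies are for 298.15 K, each molecule taken as an ideal gas at 1 atm.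

For the 3-fluorophenyl member the barrier in electronic energy is 7.5 kcal/mol, for the difluoromethyl member it is 9.3 kcal/mol; between the two lies a gap of 1.8 kcal/mol, the 3-fluorophenyl member being the lower.

The barriers in free energy are 10.0 kcal/mol for the 3-fluorophenyl member and 11.1 kcal/mol for the difluoromethyl member: the 3-fluorophenyl member has the lower barrier, by 1.1 kcal/mol.

The 3-fluorophenyl member's barrier moves by +2.5 kcal/mol from electronic energy to free energy, the difluoromethyl member's by +1.8 kcal/mol; the gap, the difluoromethyl member's barrier less the 3-fluorophenyl member's, goes from +1.8 kcal/mol to +1.1 kcal/mol: a move of 0.7 kcal/mol.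

Over 171 counted pairs, made of 150 reactions of this class, 2.2 kcal/mol is the median size of a barrier's move and 0.4 kcal/mol that of a gap's; eight of ten gaps move by 1.0 kcal/mol or less; counted over the 103 pairs whose gap is called in electronic energy: the same order in free energy in 92, the other order in none, too close to call in 11; this pair is one of those counted.

With a further pair of the class in view, what the gap is in electronic energy serves as the estimate in free energy, and eight of ten stay within 1.0 kcal/mol of that; a barrier by itself moves by 2.2 kcal/mol in the median, at least twice as far as a gap (0.4 kcal/mol); none of these numbers says how accurate the harmonic treatment is.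

Worked on this pair: a move of 0.7 kcal/mol, within the allowance of 1.0 kcal/mol; the pair's order holds: the 3-fluorophenyl member has the lower barrier in electronic energy and in free energy.

How often such an estimate holds was counted on some computed cases of the class; for further cases it may hold less often.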